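`FC(F)(F)c1ccc[c:3](=[O:5])[nH:4]1.[OH2:7]`

Student: What happens to the proton exchange between this ring and water when the trifluoromethyl group is swapped for a nitro group?

Tutor: Let us begin with what stays the same. Both reactions have the same ring, with O5 on C3, with H4 on N4, and with N4 bonded to C3, and both have one water molecule as partner. Here is the trifluoromethyl reaction as drawn: `FC(F)(F)c1ccc[c:3](=[O:5])[nH:4]1.[OH2:7]>>FC(F)(F)c1ccc[c:3]([OH:5])[n:4]1.[OH2:7]`. Read it from left to right. The water hands its H7 to O5 and takes H4 from N4. Two bonds form, H4-O7 and O5-H7; two break, H4-N4 and O7-H7; and C3-O5 drops to a single bond.

The nitro partner is `[O:5]=[c:3]1cccc([N+](=O)[O-])[nH:4]1`, and its reaction runs over the same named atoms. The one change is the group on the other ring carbon bonded to N4. No bond to that carbon forms or breaks; it stands next to N4, where H4-N4 breaks. Two questions are open. How high is the barrier with each group? And which of the four bonds answers to the change?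

For the energies, what follows is electronic energy at ωB97M-V/def2-TZVP on geometries from B3LYP-D3(BJ)/ma-def2-SVP (with p functions on hydrogen) in a conductor-like polarizable continuum model of water, with each barrier counted from the separated molecules, wherever nothing else is named; the geometries were optimised in that medium too. In the calculation, going from the trifluoromethyl member to the nitro member lowers the barrier in electronic energy above the separated molecules at ωB97M-V/def2-TZVP//B3LYP-D3(BJ)/ma-def2-SVP (with p functions on hydrogen) in a conductor-like polarizable continuum model of water by 1.1 kcal/mol, from 8.4 kcal/mol to 7.3 kcal/mol.

Now look inside each transition state. The bond orders are of Wiberg's kind, in the IAO basis, at B3LYP-D3(BJ)/ma-def2-SVP (with p functions on hydrogen). Start beside the group, with the proton H4 on its way from N4 to O7. How do H4-N4 and H4-O7 compare between the two members? The two members are about the same in the H4-O7 distance, the H4-N4 distance and the mean share of their change in bond order that the four forming and breaking bonds have made, all at the transition state.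

Next comes the other proton, H7, moving from O7 to O5. How long is its new bond? Here O5-H7 at the transition state of the nitro member, 1.43 Å, is longer than that bond at the transition state of the trifluoromethyl member, 1.34 Å. And the bond it is leaving? O7-H7 at the transition state of the trifluoromethyl member, 1.13 Å, is longer than that bond at the transition state of the nitro member, 1.08 Å.

Within each member, how do the bonds stand against one another? Take the trifluoromethyl member: H4-N4 is further along than O5-H7 at the transition state of the trifluoromethyl member, and O5-H7 and O7-H7 are about equally far along at the transition state of the trifluoromethyl member. Then the nitro member: H4-N4 is further along than O5-H7 at the transition state of the nitro member, and O7-H7 and O5-H7 are about equally far along at the transition state of the nitro member.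

How evenly do the bonds change overall? The synchronicity at the transition state of the nitro member, 0.79, is smaller than that at the transition state of the trifluoromethyl member, 0.87. And where on the path does the saddle point sit? The transition state is central in both members. Where does each step end? The reaction energy in electronic energy between the separate, relaxed molecules of the two sides at ωB97M-V/def2-TZVP//B3LYP-D3(BJ)/ma-def2-SVP (with p functions on hydrogen) in a conductor-like polarizable continuum model of water for the nitro member, -1.6 kcal/mol, is lower than that for the trifluoromethyl member, -0.4 kcal/mol.

In this pair, how do the barrier and the O5-H7 distance at the transition state go? In this pair the lower barrier in electronic energy above the separated molecules at ωB97M-V/def2-TZVP//B3LYP-D3(BJ)/ma-def2-SVP (with p functions on hydrogen) in a conductor-like polarizable continuum model of water goes with the longer O5-H7 distance at the transition state.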